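In `O=C(C(F)(F)F)[C:6]#[C:1][CH2:8][O:9][CH:7]=[CH2:3]>>O=C(C(F)(F)F)[C:6]([CH2:3][CH:7]=[O:9])=[C:1]=[CH2:8]` the bond C3-C6 has to be made and the bond O9-C8 has to be broken. I read the starting material `[CH2:3]=[CH:7][O:9][CH2:8][C:1]#[C:6]C(=O)C(F)(F)F` from one end. A trifluoroacetyl group stands on C6, one end of the triple bond C1-C6. C1 carries the methylene carbon C8, C8 is tied to the ether oxygen O9, and O9 carries a vinyl group, with C7 as the carbon on oxygen and C3 as its terminal methylene. So the chain runs C6, C1, C8, O9, C7, C3, and its two end atoms are the carbons that get joined.

Now the rest of the bookkeeping along that chain. O9-C8 breaks, so the ether is gone and C8 is no longer tied to oxygen. C7-O9 rises to a double bond, which gives an aldehyde. C3-C7 drops to a single bond, and C3 becomes a methylene between C6 and the aldehyde carbon. C8-C1 rises to a double bond and C1-C6 drops to a double bond, so the triple bond has turned into an allene running C6, C1, C8, with C8 as its methylene end.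

The product `[CH2:8]=[C:1]=[C:6]([CH2:3][CH:7]=[O:9])C(=O)C(F)(F)F` keeps the trifluoroacetyl group on C6, and that same carbon now also carries the arm that ends in the aldehyde. The ketone is drawn the same on both sides, and no atom enters or leaves. At the saddle point the reacting atoms form a ring of six atoms: C3, C7, O9, C8, C1 and C6. What a chemist wants next is the height of the barrier to this rearrangement.

Energies are electronic, at B3LYP-D3(BJ)/def2-SVP; the barrier is counted from the minimum at the reactant end of the path; each number in a solvent rests on single points at the gas-phase geometries and is set against the gas phase; 0.5 kcal/mol or less counts as about the same. For this rearrangement the calculation finds a barrier of 22.7 kcal/mol in the gas phase. The conductor-like model lowers the barrier by 0.8 kcal/mol in acetonitrile and lowers it by 0.5 kcal/mol in toluene: the second counts as about the same as in the gas phase. SMD lowers the barrier by 1.3 kcal/mol in acetonitrile and lowers it by 0.7 kcal/mol in toluene. For each solvent the two continuum models, the conductor-like one and SMD, give barriers within 0.5 kcal/mol of each other. By charge is meant the IAO charge. The labelled atoms are C6 and C1 of the triple bond, the methylene carbon C8, the ether oxygen O9, and C7 and C3 of the vinyl group; at them C3-C6 forms, O9-C8 breaks, C7-O9 and C8-C1 each rise to a double bond, C3-C7 drops to a single bond and C1-C6 drops to a double bond. At the transition state the labelled atoms bear about as much charge, signs aside, as at the reactant end of the path. Take 100 steps computed alike whose labelled atoms bear about as much charge, signs aside, at the transition state: acetonitrile in the conductor-like model lowers the barrier in 51 of them, leaves it about the same in 33 and raises it in 16; this step is among the 51 with the lower barrier; in SMD acetonitrile lowers this step's barrier.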